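Which bonds have to be made and broken in `[CH:7]#[N+:8][CH2-:3].CC(=O)N(C)[C:4](C)=[CH2:9]>>CC(=O)N(C)[C@@:4]1(C)[CH2:3][N:8]=[CH:7][CH2:9]1`?

As drawn, from left to right, this step is a 1,3-dipolar cycloaddition of a nitrile ylide to an alkene.

C7-C9 and C3-C4 form, and as drawn no bond breaks. C9-C4 drops to a single bond.

What does the nitrile ylide bring to these bonds? In `[CH:7]#[N+:8][CH2-:3]` three heavy atoms stand in a chain. C7 bears one hydrogen and is triply bonded to N8, which bears the formal positive charge. N8 is singly bonded to C3, a methylene end with the formal negative charge.

What does the alkene bring? In `CC(=O)N(C)[C:4](C)=[CH2:9]` C9 is a terminal methylene, double-bonded to C4. C4 bears a methyl group and the nitrogen of an amide, and that nitrogen also bears a methyl group and an acetyl group.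

What does the product look like? `CC(=O)N(C)[C@@:4]1(C)[CH2:3][N:8]=[CH:7][CH2:9]1` is a five-membered ring of C3, N8, C7, C9 and C4. The triple bond at N8 stands there as a double bond, and neither N8 nor C3 carries a formal charge. C4 is drawn with one configuration.

Barriers are told in electronic energy, at B3LYP-D3(BJ)/def2-SVP; every barrier is taken from the separated molecules; nothing was optimised in a solvent model: the gas-phase geometries are kept, and the energy in such a model is computed on them as they are. In the gas phase this step's barrier is 7.8 kcal/mol; in a conductor-like polarizable continuum model of toluene it is 9.7 kcal/mol, and the shift is +1.9 kcal/mol. Looking at all 166 counted steps of this class, the shift of the barrier has +1.0 kcal/mol as its median and +0.5 kcal/mol to +1.5 kcal/mol as the span of eight in ten; this step, itself counted, lies above that span. Where a further step of this class comes in, to get the barrier in the conductor-like model of toluene, add 1.0 kcal/mol to the one in the gas phase; the margin that goes with the estimate is 0.5 kcal/mol, the farthest that the span runs from its median; the margin is on the shift alone, not on how true the continuum model is. On the present step 7.8 kcal/mol plus 1.0 kcal/mol comes out at 8.8 kcal/mol; the calculation in the conductor-like model of toluene gives 9.7 kcal/mol, a distance of 0.9 kcal/mol, outside the margin; without the 1.0 kcal/mol of the rule the gap is 1.9 kcal/mol.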